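`C[CH:6]=[N+:7]=[N-:8].Clc1cccc(C[C:4]#[CH:2])c1`

Two bonds have to be made in this step: C6-C4 and N8-C2. Each new bond joins an end of the chain C6, N7, N8 to an end of C4-C2: C6 goes to C4, and N8 goes to C2. The drawing shows further changes. C6-N7 drops to a single bond. C4-C2 is a triple bond on the left of the arrow and a double bond on the right.

The diazo compound is `C[CH:6]=[N+:7]=[N-:8]`. C6 carries a methyl group and one hydrogen, and it is joined to N7. N8 stands at the end of the chain. The formal charges are plus on N7 and minus on N8.

The alkyne is `Clc1cccc(C[C:4]#[CH:2])c1`. C2 is its terminal carbon and carries one hydrogen. C4 carries a methylene group, and that group is joined to a benzene ring with a chlorine atom meta to it.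

The product is `C[C@@H:6]1[N:7]=[N:8][CH:2]=[C:4]1Cc1cccc(Cl)c1`. It has a ring of five atoms: C6, N7, N8, C2 and C4. The methyl group stays on C6, the methylene group stays on C4, and C2 and C6 each keep their hydrogen.

As drawn, from left to right, this step is a 1,3-dipolar cycloaddition of a diazo compound to an alkyne.

Two conventions hold from here on. Unless something else is named, an energy here is an electronic energy at B3LYP-D3(BJ)/def2-SVP in the gas phase and a barrier is counted from the complex of the two partners. The bond orders are of Wiberg's kind, in the IAO basis and the charges are IAO charges.

Where on the path does the transition state lie? The transition state lies at 32% of the stretch of the path in which the bonds change.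

What stands at that point between C6 and C4, and between N8 and C2? At 32% of the stretch of the path in which the bonds change, the electronic energy at B3LYP-D3(BJ)/def2-SVP in the gas phase is 18.1 kcal/mol above the complex of the two partners, with C6-C4 at 2.27 Å (bond order 0.29), N8-C2 at 2.31 Å (0.26).

Is this transition state early or late? At the transition state the two forming bonds stand, on average, at 26% of their change in bond order; under 40% counts as early and over 60% as late, so it is early; the per cent of the stretch measures something else, the place on the way.

How high is the barrier at this saddle point? The calculation gives an 18.1 kcal/mol barrier above the complex of the two partners, in electronic energy at B3LYP-D3(BJ)/def2-SVP in the gas phase. Beside it stands a 19.3 kcal/mol barrier above the complex of the two partners, in electronic energy at ωB97M-V/def2-TZVP//B3LYP-D3(BJ)/def2-SVP in the gas phase.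

Along the path the bonds change in one stage. C6 and C4, N8 and C2 remain the atoms to watch.

What are their distances once the energy lies under the complex of the two partners? At 73% of the stretch of the path in which the bonds change, the electronic energy at B3LYP-D3(BJ)/def2-SVP in the gas phase is 13.8 kcal/mol below the complex of the two partners, with C6-C4 at 1.74 Å (bond order 0.86), N8-C2 at 1.90 Å (0.76). The path goes on beyond the point at 73% of that stretch: the energy there is still 35.6 kcal/mol above the minimum at the product end of the path. The step has a reaction energy that comes to -49.4 kcal/mol between the minima at the two ends of the path, in electronic energy at B3LYP-D3(BJ)/def2-SVP in the gas phase.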